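`FC(F)(F)C(F)(F)[CH:10]=[CH2:9].C1CC1[C:1](=[O:4])[O:7][OH:2]`

The pentafluoroethyl member starts from the alkene `[CH2:9]=[CH:10]C(F)(F)C(F)(F)F`, whose pentafluoroethyl group sits directly on C10, an atom that gains a bond to O2. In the hydrogen member, the alkene `C=C` has a hydrogen in that place. The partner in both members is the peroxy acid `O=C(OO)C1CC1`. The reaction of the pentafluoroethyl member is drawn as `FC(F)(F)C(F)(F)[CH:10]=[CH2:9].C1CC1[C:1](=[O:4])[O:7][OH:2]>>FC(F)(F)C(F)(F)[C@@H:10]1[CH2:9][O:2]1.C1CC1[C:1]([OH:4])=[O:7]`. Reading the drawing, C9-O2, C10-O2 and H2-O4 form, while O2-O7 and O2-H2 break. O7-C1 rises to a double bond, and C1-O4 and C9-C10 each drop to a single bond.

From these structures the alkene would be expected to act as the nucleophile toward the terminal oxygen of the peroxy bond. The barrier should depend on the electron density of the double bond. The forecaster reasoned that the many fluorine atoms would pull electron density out of the carbon skeleton. The forecaster argued that this pull would lower the energy of the pi orbital and reduce its donation into the oxygen-oxygen antibonding orbital. The forecaster thought that the group would act inductively and not by conjugation, which should limit the gap between the members. The forecaster expected the hydrogen member to have the lower barrier and guessed a size for the gap.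

Energies are given in electronic energy at ωB97M-V/def2-TZVP//B3LYP-D3(BJ)/def2-SVP in the gas phase and a barrier is counted from the separated molecules, unless something else is named. On the direction of the effect, the blind forecast that the hydrogen member would have the lower barrier holds: the barrier in electronic energy above the separated molecules at ωB97M-V/def2-TZVP//B3LYP-D3(BJ)/def2-SVP in the gas phase for the pentafluoroethyl member, 29.7 kcal/mol, is higher than that for the hydrogen member, 26.3 kcal/mol. In the calculation, the barrier in electronic energy above the separated molecules at ωB97M-V/def2-TZVP//B3LYP-D3(BJ)/def2-SVP in the gas phase of the pentafluoroethyl member lies 3.4 kcal/mol above that of the hydrogen member. The blind forecast of 4.0 kcal/mol for the gap by which the hydrogen member would lie below the other, both barriers taken in electronic energy above the separated molecules at ωB97M-V/def2-TZVP//B3LYP-D3(BJ)/def2-SVP in the gas phase, came out 0.6 kcal/mol too large, which counts as a hit.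

Now the two transition states. Bond orders are Wiberg bond orders in the IAO basis and charges are IAO charges, at B3LYP-D3(BJ)/def2-SVP. The transition state is early in both members. The group stands on C10. The next bonds to ask about are C10-O2 and C9-O2. C9-O2 and C10-O2 are about equally far along at the transition state of the pentafluoroethyl member, and at the transition state of the hydrogen member, C9-O2 and C10-O2 are about equally far along. The same two carbons carry charges at these structures. The charge on C10 at the transition state of the hydrogen member, -0.17 e, is more negative than that at the transition state of the pentafluoroethyl member, -0.08 e. For the other carbon, the pair is -0.15 e on C9 at the transition state of the pentafluoroethyl member and -0.17 e on C9 at the transition state of the hydrogen member.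

Then comes the peroxy side, with O2-O7 set beside O2-H2. O2-O7 is further along than O2-H2 at the transition state of the pentafluoroethyl member, and at the transition state of the hydrogen member, O2-H2 is less advanced than O2-O7. The hydrogen in transit is H2. At the transition state of the pentafluoroethyl member, H2-O4 and O2-H2 are about equally far along. The two members are about the same in the mean share of their change in bond order that the several forming and breaking bonds have made, the charge on O2, the charge on H2, the charge on O7, the charge on O4 and the synchronicity, all at the transition state.

The step ends at the oxide `FC(F)(F)C(F)(F)[C@@H]1CO1` and the carboxylic acid `O=C(O)C1CC1` in the pentafluoroethyl member, and at `C1CO1` and the same acid in the hydrogen member. Between the two ends of the step, the reaction energy in electronic energy between the separate, relaxed molecules of the two sides at ωB97M-V/def2-TZVP//B3LYP-D3(BJ)/def2-SVP in the gas phase for the hydrogen member, -47.8 kcal/mol, and that for the pentafluoroethyl member, -47.4 kcal/mol, are about the same. For comparison, the barrier in electronic energy above the separated molecules at B3LYP-D3(BJ)/def2-SVP in the gas phase for the pentafluoroethyl member, 17.8 kcal/mol, is higher than that for the hydrogen member, 15.9 kcal/mol.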